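This case can be opened from the substituents as drawn. In `CC(C)(C)/[CH:8]=[N+:2](/C)[O-:4]` a tert-butyl group sits on C8, which carries one hydrogen and is joined by a double bond to N2. N2 bears a methyl group and O4; it holds a formal positive charge, and O4 holds a formal negative one. In `O=[N+]([O-])[CH:7]=[CH2:1]` a nitro group sits on C7, which carries one hydrogen and is joined by a double bond to C1, a methylene end. The whole step as drawn is `CC(C)(C)/[CH:8]=[N+:2](/C)[O-:4].O=[N+]([O-])[CH:7]=[CH2:1]>>CC(C)(C)[C@H:8]1[N:2](C)[O:4][CH2:1][C@@H:7]1[N+](=O)[O-]`. As drawn, from left to right, this step is a 1,3-dipolar cycloaddition of a nitrone to an alkene.

The drawn product joins the two carbons that bear these groups, C8 and C7, and it joins O4 to the methylene end C1. Two bonds form, C8-C7 and O4-C1. C8-N2 drops to a single bond, and C7-C1 drops to a single bond. The drawn product holds a ring of five atoms, running through N2, O4, C1, C7 and C8. The tert-butyl group stays on C8, the nitro group on C7 and the methyl group on N2, and N2 and O4 carry no formal charge there. The transition state discussed here is the endo one, with the nitro group as the reference group.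

What the drawing leaves open is the energy along the way and the place of the transition state. From here on, energies are given in electronic energy at B3LYP-D3(BJ)/def2-SVP in the gas phase and a barrier is counted from the complex of the two partners, unless something else is named. Throughout, bond orders are Wiberg bond orders in the IAO basis and charges are IAO charges.

The atoms to watch along the path are the two pairs C8 with C7 and O4 with C1. In the calculation, once 4% of the stretch of the path in which the bonds change lies behind, the electronic energy at B3LYP-D3(BJ)/def2-SVP in the gas phase has come to 3.3 kcal/mol above the complex of the two partners; C8-C7 measures 2.91 Å (bond order 0.04), O4-C1 measures 2.49 Å (0.10). Along C8-C7 and O4-C1 the path then continues, and once 50% of that stretch lies behind, the energy has come to 10.8 kcal/mol; C8-C7 measures 2.36 Å (bond order 0.24), O4-C1 measures 1.98 Å (0.40). The path goes on beyond the point at 50% of that stretch: the energy there is still 33.1 kcal/mol above the minimum at the product end of the path. The calculation gives a reaction energy of -22.3 kcal/mol between the minima at the two ends of the path, in electronic energy at B3LYP-D3(BJ)/def2-SVP in the gas phase.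

Where does the transition state lie on this path? 55% of the stretch of the path in which the bonds change lies before the transition state. How high does it stand? The step has a barrier that comes to 11.1 kcal/mol above the complex of the two partners, in electronic energy at B3LYP-D3(BJ)/def2-SVP in the gas phase. Right beside it stands a barrier that comes to 13.6 kcal/mol above the complex of the two partners, in electronic energy at ωB97M-V/def2-TZVP//B3LYP-D3(BJ)/def2-SVP in the gas phase.

Is this transition state early or late? Early or late is judged here by the bond orders: on average the two forming bonds have come 39% of their way at the transition state (early under 40%, late over 60%), which makes it early; the place on the way, in per cent of the stretch, is a second measure. In the computed profile, the path runs in one stage.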